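I start with the drawing: `CN(C)C(=O)[CH:3]=[N+:9]=[N-:4].c1coc([C:8]#[CH:7])n1>>CN(C)C(=O)[C@@H:3]1[N:9]=[N:4][C:8](c2ncco2)=[CH:7]1`. C3 is the diazo carbon. It carries one hydrogen and a dimethylcarbamoyl group. N9 and N4 follow it in a chain. On the alkyne, C7 carries a hydrogen and C8 carries the oxazole ring. Two bonds form, C3-C7 and N4-C8, and they close a ring of five atoms.

Now the partner reaction. Its diazo compound is `[CH2:3]=[N+:9]=[N-:4]`, and its alkyne is the same `C#Cc1ncco1`. A hydrogen replaces the dimethylcarbamoyl group. That is the one change, and it sits directly on C3, an atom that gets a new bond.

What does that do to the barrier? From these structures the forecaster reasoned that C3 of the hydrogen member would feed electrons into the alkyne. It thought the oxazole ring would make the alkyne a good acceptor. It argued that a carbonyl on C3 would pull charge off that carbon and weaken the pairing. The forecaster concluded that the hydrogen member would have the lower barrier. The forecaster thought an amide would be a weaker acceptor than an ester or a ketone, and it guessed a figure for the gap from that.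

I need energies now: unless something else is named, barriers are counted from the separated molecules and given in electronic energy, in the gas phase, at ωB97M-V/def2-TZVP//B3LYP-D3(BJ)/def2-SVP. The blind forecast that the hydrogen member would have the lower barrier holds: the barrier in electronic energy above the separated molecules at ωB97M-V/def2-TZVP//B3LYP-D3(BJ)/def2-SVP in the gas phase for the dimethylcarbamoyl member, 18.4 kcal/mol, is higher than that for the hydrogen member, 14.3 kcal/mol. For the pair, the barrier in electronic energy above the separated molecules at ωB97M-V/def2-TZVP//B3LYP-D3(BJ)/def2-SVP in the gas phase of the dimethylcarbamoyl member lies 4.1 kcal/mol above that of the hydrogen member. As for the size, the blind forecast of 3.5 kcal/mol for the gap by which the hydrogen member would lie below the other, both barriers taken in electronic energy above the separated molecules at ωB97M-V/def2-TZVP//B3LYP-D3(BJ)/def2-SVP in the gas phase, came out 0.6 kcal/mol too small, which counts as a hit.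

Next I go to the transition states, and I fix my terms: the charges are IAO charges and the bond orders are of Wiberg's kind, in the IAO basis, at B3LYP-D3(BJ)/def2-SVP. C3 is where the change sits, and its new bond is C3-C7. I ask about that bond now. C3-C7 at the transition state of the dimethylcarbamoyl member, 2.10 Å, is shorter than that bond at the transition state of the hydrogen member, 2.15 Å. At the other end, N4 takes C8 as its partner, and the new bond is N4-C8. N4-C8 at the transition state of the dimethylcarbamoyl member, 2.50 Å, is shorter than that bond at the transition state of the hydrogen member, 2.54 Å.

I look at each member on its own. At the transition state of the hydrogen member, N4-C8 is less advanced than C3-C7. At the transition state of the dimethylcarbamoyl member, C3-C7 is further along than N4-C8. Where on the path do these saddle points sit? The transition state is early in both members.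

Now I check the charge on the atom that carries the change. The charge on C3 at the transition state of the dimethylcarbamoyl member, -0.16 e, is more positive than that at the transition state of the hydrogen member, -0.28 e. I check the other reacting atoms too. The two members are about the same in the charge on N4, the charge on C7 and the charge on C8, all at the transition state.

Where does the step end? The reaction energy in electronic energy between the separate, relaxed molecules of the two sides at ωB97M-V/def2-TZVP//B3LYP-D3(BJ)/def2-SVP in the gas phase for the dimethylcarbamoyl member, -52.6 kcal/mol, is higher than that for the hydrogen member, -59.9 kcal/mol.

One last pair of barriers remains. The barrier in electronic energy above the separated molecules at B3LYP-D3(BJ)/def2-SVP in the gas phase for the hydrogen member, 10.7 kcal/mol, is lower than that for the dimethylcarbamoyl member, 13.2 kcal/mol.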